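Which number is really the barrier when this sulfide meets butyl chloride?

Let us begin with the drawing, `C[S:7]Cc1ccco1.CCC[CH2:8][Cl:5]>>CCC[CH2:8][S@@+:7](C)Cc1ccco1.[Cl-:5]`. On the left, S7 holds a methyl group and a methylene group, and that methylene links it to a furan ring at the ring carbon next to the oxygen. That ring has five atoms, one of them oxygen. C8 is the end carbon of a butyl chain, a methylene end that holds Cl5, with a propyl chain running on from it. On the right, S7 holds three carbon groups, the butyl chain among them, and bears a positive charge, while Cl5 stands alone as chloride. Two bonds change: S7-C8 forms and C8-Cl5 breaks. Two neutral molecules go in, and two ions come out.

The step drawn here, read from left to right, is a bimolecular alkylation of a sulfide by an alkyl halide to a sulfonium salt.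

Let us hear what someone would say from the drawing alone. The forecaster reasoned that a neutral sulfur attacking a primary carbon would have to pay for it in barrier. It reasoned that the furan ring should pull electron density from sulfur and push the barrier up. The forecaster thought the propyl chain on C8 would push the barrier up as well. The forecaster judged that chloride would be an adequate leaving group from a strong carbon-chlorine bond. For the overall energy, the forecaster reasoned that separating charges would cost more than the surrounding medium returned, and it expected the products to lie above the reactants.

Now your question proper, because one saddle point can carry several barriers, depending on where you count from and how you compute it. One convention first: energies are given in electronic energy at ωB97M-V/def2-TZVP//B3LYP-D3(BJ)/ma-def2-SVP (with p functions on hydrogen) in a conductor-like polarizable continuum model of acetonitrile, unless something else is named, and a barrier is counted from the separated molecules; the geometries were optimised in that medium too. The calculation arrives at a barrier of 21.1 kcal/mol in electronic energy above the separated molecules at ωB97M-V/def2-TZVP//B3LYP-D3(BJ)/ma-def2-SVP (with p functions on hydrogen) in a conductor-like polarizable continuum model of acetonitrile. The blind forecast of 28.0 kcal/mol for the barrier in electronic energy above the separated molecules at ωB97M-V/def2-TZVP//B3LYP-D3(BJ)/ma-def2-SVP (with p functions on hydrogen) in a conductor-like polarizable continuum model of acetonitrile was 6.9 kcal/mol too high.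

Next, think about the starting point of the count. The sulfide and the chloride can first sit together as a complex, and that minimum at the reactant end of the path offers a second zero. The same saddle point also has a barrier of 25.7 kcal/mol in electronic energy above the complex of the two partners at ωB97M-V/def2-TZVP//B3LYP-D3(BJ)/ma-def2-SVP (with p functions on hydrogen) in a conductor-like polarizable continuum model of acetonitrile. Counted from the complex of the two partners the barrier in electronic energy at B3LYP-D3(BJ)/ma-def2-SVP (with p functions on hydrogen) in a conductor-like polarizable continuum model of acetonitrile is 5.7 kcal/mol higher than counted from the separated molecules. One caution: in a basis of this size each partner borrows the other's basis functions once the two are close, which lowers the complex and the transition state by a few kcal/mol against the separated molecules (basis-set superposition).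

Now keep every structure as it stands and change only the method that prices them. With the saddle point and the minima on both sides kept as optimised at B3LYP-D3(BJ)/ma-def2-SVP (with p functions on hydrogen), the barrier in electronic energy above the separated molecules in a conductor-like polarizable continuum model of acetonitrile comes to 12.5 kcal/mol at B3LYP-D3(BJ)/ma-def2-SVP (with p functions on hydrogen), 15.0 kcal/mol at B3LYP-D3(BJ)/def2-TZVP, 19.0 kcal/mol at PBE0-D3(BJ)/def2-TZVP and 21.1 kcal/mol at ωB97M-V/def2-TZVP.

One more setting can be varied on this step: the medium around the molecules. Take the medium of the geometries first: going from the gas phase to a conductor-like polarizable continuum model of acetonitrile at B3LYP-D3(BJ)/ma-def2-SVP (with p functions on hydrogen), both on the geometries optimised in a conductor-like polarizable continuum model of acetonitrile, in electronic energy, lowers the barrier, counted from the separated molecules, by 9.6 kcal/mol. Next, going from the gas phase to a conductor-like polarizable continuum model of dichloromethane at B3LYP-D3(BJ)/ma-def2-SVP (with p functions on hydrogen), both on the geometries optimised in a conductor-like polarizable continuum model of acetonitrile, in electronic energy, lowers the barrier, counted from the separated molecules, by 8.5 kcal/mol. And going from the gas phase to a conductor-like polarizable continuum model of water at B3LYP-D3(BJ)/ma-def2-SVP (with p functions on hydrogen), both on the geometries optimised in a conductor-like polarizable continuum model of acetonitrile, in electronic energy, lowers the barrier, counted from the separated molecules, by 9.8 kcal/mol.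

That leaves the question of where the step leads. The step has a reaction energy in electronic energy between the separate, relaxed molecules of the two sides at ωB97M-V/def2-TZVP//B3LYP-D3(BJ)/ma-def2-SVP (with p functions on hydrogen) in a conductor-like polarizable continuum model of acetonitrile that comes to 0.1 kcal/mol. The blind forecast of 9.0 kcal/mol for the reaction energy in electronic energy between the separate, relaxed molecules of the two sides at ωB97M-V/def2-TZVP//B3LYP-D3(BJ)/ma-def2-SVP (with p functions on hydrogen) in a conductor-like polarizable continuum model of acetonitrile was 8.9 kcal/mol too high. The path has a reaction energy in electronic energy between the minima at the two ends of the path at ωB97M-V/def2-TZVP//B3LYP-D3(BJ)/ma-def2-SVP (with p functions on hydrogen) in a conductor-like polarizable continuum model of acetonitrile that comes to -2.7 kcal/mol. The path also shows a reaction energy in electronic energy between the minima at the two ends of the path at B3LYP-D3(BJ)/ma-def2-SVP (with p functions on hydrogen) in a conductor-like polarizable continuum model of acetonitrile that comes to -6.9 kcal/mol.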